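The question is which bonds change in `C[C@:8]1(Cl)[CH:9]=[CH:2][O:5]1>>C/[C:8](Cl)=[CH:9]\[CH:2]=[O:5]` and how high the barrier of that step is. The one bond to be broken is O5-C8; the bonds to be made are double bonds on pairs of atoms that are already joined, as O5-C2 rises to a double bond and C9-C8 rises to a double bond, while C2-C9 drops to a single bond. The step drawn here, read from left to right, is a four-electron ring opening of a 2H-oxete. The reactant `C[C@:8]1(Cl)[CH:9]=[CH:2][O:5]1` is a four-membered ring of three carbons and one oxygen: O5 links C2 and C8, and C9 links C2 and C8 on the other side of the ring. The ring holds one double bond, between C2 and C9, and each of these two atoms bears one hydrogen. C8 is the saturated ring carbon. Beside its ring bonds to O5 and C9 it carries a methyl group and a chlorine atom, and it is drawn as a stereocentre with a defined configuration. O5 carries nothing beyond its two ring bonds. The methyl group and the chlorine atom stay on C8 across the drawn change. The product `C/[C:8](Cl)=[CH:9]\[CH:2]=[O:5]` is an open chain in which C2 is an aldehyde carbon, bearing its hydrogen and the carbonyl oxygen O5, and the new double bond joins C9, with its hydrogen, to C8, which now bears the methyl group and the chlorine atom and has lost its stereocentre. As drawn, the methyl group and C2 stand cis across that double bond, and the chlorine atom stands trans to C2. Electronic energies in the gas phase, barriers from the reactant at its lowest located minimum; both levels on geometries from B3LYP-D3(BJ)/def2-SVP. This step's barrier is 20.2 kcal/mol at B3LYP-D3(BJ)/def2-SVP and 24.5 kcal/mol at ωB97M-V/def2-TZVP: it moves by +4.3 kcal/mol. That move has a median of +3.3 kcal/mol in its class (206 steps computed alike) and runs from +2.5 kcal/mol to +4.7 kcal/mol in eight of ten: this step lies inside that span. The barrier at B3LYP-D3(BJ)/def2-SVP with the class's median added came within 1.4 kcal/mol of the barrier at ωB97M-V/def2-TZVP in eight of ten or more of these steps: allow for as much on a next step of the class. Held against this step: the sum, 23.5 kcal/mol, lies 1.0 kcal/mol from the barrier at ωB97M-V/def2-TZVP, 24.5 kcal/mol: inside the allowance.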